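The bonds to be made in `C/[CH:5]=[N+:3](/C)[O-:2].COCC[C:4]#[CH:9]>>COCC[C:4]1=[CH:9][C@H:5](C)[N:3](C)[O:2]1` are C5-C9 and O2-C4; none has to break outright, C5-N3 drops to a single bond, and C9-C4 drops from a triple to a double bond. The molecule that supplies O2 is a nitrone, a chain of three atoms, C5, N3 and O2, in which N3 carries a formal positive charge and O2 a formal negative charge. C5 bears one methyl group and one hydrogen, and N3 bears a second methyl group. The other molecule is a terminal alkyne. C9 bears a hydrogen, and C4 bears a chain of two methylene groups that ends in a methoxy group. What is new in the product is a ring of five atoms, running through O2, N3, C5, C9 and C4. Within it O2 stands between N3 and C4, and both O2 and N3 are drawn without formal charge. C5 is now a stereocentre, joined to N3 and C9 by single bonds, and the one double bond of the ring joins C4 and C9.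

This reaction's class has a card (a summary in numbers, counted over reactions of one class), which rests on 55 reactions of our own computing; each is, as drawn, a 1,3-dipolar cycloaddition of a nitrone to an alkyne; they all pair a nitrone with a terminal alkyne; the card takes, of each reaction, the path that bonds the substituted carbon of the alkyne to the oxygen end of the dipole. All energies here are electronic, at ωB97M-V/def2-TZVP//B3LYP-D3(BJ)/def2-SVP in the gas phase, and a barrier is measured from the separated molecules. 10.6 kcal/mol is the card's median barrier, and 8.0 kcal/mol to 12.7 kcal/mol holds eight of ten of its barriers. On its own members, one left out at a time, the card's estimate errs by 1.5 kcal/mol on the mean and stays within two kcal/mol for 67% of them. This reaction's own estimate, made without it, is 10.5 kcal/mol. This reaction's barrier from the calculation itself is 13.7 kcal/mol. That lies over the upper end of the span of the card's middle eight tenths. By 3.2 kcal/mol the estimate is too low: a miss larger than the card's mean error, 1.5 kcal/mol. At the saddle point, for C5-C9 the card's middle eight tenths run from 2.13 Å to 2.20 Å, the card's estimate is 2.16 Å, the calculated length 2.15 Å; for O2-C4 the card's middle eight tenths run from 2.07 Å to 2.24 Å, the card's estimate is 2.16 Å, the calculated length 2.20 Å.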